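Look with me at `C[CH:3]([N:4]=[CH2:1])[CH2:8]O` and read off what sits where. C3 carries a methyl group, the nitrogen N4 and the carbon C8, and C8 in turn bears the hydroxyl group. N4 is doubly bonded to C1, a terminal methylene carbon, and H1 is one of the hydrogens on C1. Now look at the products, `C[CH:3]=[N+:4]=[CH-:1]` and `O[CH3:8]`. What has to happen? C3-C8 breaks, so the hydroxymethyl arm leaves C3. C1-H1 breaks, and C8-H1 forms, so the departing carbon picks up a hydrogen and becomes methanol. C3-N4 rises to a double bond, and what remains is drawn with a positive formal charge on N4 and a negative one on C1. Which atoms take part at the saddle point? C1, H1, C8, C3 and N4, and there they form a ring of five atoms.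

The saddle point and the minima on both sides of it were optimised at B3LYP-D3(BJ)/def2-SVP; the two other levels are single points on those geometries. So you have questions to ask. How high is the barrier for this fragmentation? By how much does the number move when you leave the level of the geometries? Do the two other levels move it the same way?

You need a convention here: what follows is electronic energy at B3LYP-D3(BJ)/def2-SVP in the gas phase wherever nothing else is named, with each barrier counted from the minimum at the reactant end of the path.

Take the shifts one level after another. For the M06-2X level, the calculation gives this result: set against B3LYP-D3(BJ)/def2-SVP, M06-2X/def2-TZVP//B3LYP-D3(BJ)/def2-SVP raises the barrier, counted from the minimum at the reactant end of the path, by 8.2 kcal/mol, both in electronic energy in the gas phase. And for the second single-point level? There, set against B3LYP-D3(BJ)/def2-SVP, ωB97M-V/def2-TZVP//B3LYP-D3(BJ)/def2-SVP raises the barrier, counted from the minimum at the reactant end of the path, by 8.3 kcal/mol, both in electronic energy in the gas phase.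

Now the barriers themselves, in the same order of levels. At the geometries' own level the calculation gives an 83.2 kcal/mol barrier in electronic energy above the minimum at the reactant end of the path at B3LYP-D3(BJ)/def2-SVP in the gas phase. Next, the calculation gives a 91.4 kcal/mol barrier in electronic energy above the minimum at the reactant end of the path at M06-2X/def2-TZVP//B3LYP-D3(BJ)/def2-SVP in the gas phase. Then it gives a 91.4 kcal/mol barrier in electronic energy above the minimum at the reactant end of the path at ωB97M-V/def2-TZVP//B3LYP-D3(BJ)/def2-SVP in the gas phase.

What about the energy between the two ends of the path? The calculation gives a reaction energy of 38.1 kcal/mol in electronic energy between the minima at the two ends of the path at B3LYP-D3(BJ)/def2-SVP in the gas phase. After that it gives a reaction energy of 43.1 kcal/mol in electronic energy between the minima at the two ends of the path at M06-2X/def2-TZVP//B3LYP-D3(BJ)/def2-SVP in the gas phase. To close the series, the calculation gives a reaction energy of 44.4 kcal/mol in electronic energy between the minima at the two ends of the path at ωB97M-V/def2-TZVP//B3LYP-D3(BJ)/def2-SVP in the gas phase.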